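`C/[C:2]([CH3:8])=[C:9](\c1c(F)c(F)c(F)c(F)c1F)[CH:6]=[O:3]`

I start with what is drawn. C9 carries the pentafluorophenyl ring. C9 also carries C6, the aldehyde carbon, and C6 holds O3. C9 is doubly bonded to C2. C2 carries two methyl groups. One of them is C8, and H8 sits on C8. That gives me the chain C8, C2, C9, C6, O3, with H8 on the carbon at one end of it.

Here is the reaction as drawn: `C/[C:2]([CH3:8])=[C:9](\c1c(F)c(F)c(F)c(F)c1F)[CH:6]=[O:3]>>C[C:2](=[CH2:8])/[C:9](c1c(F)c(F)c(F)c(F)c1F)=[CH:6]\[OH:3]`. As drawn, from left to right, this step is a [1,5] sigmatropic shift of hydrogen from a methyl group, cis to the carbonyl group, to the oxygen of an enone or enal, giving a dienol.

I read off the bonds. H8-O3 forms. H8-C8 breaks. C8-C2 rises to a double bond, and C2-C9 drops to a single bond. C9-C6 rises to a double bond, and C6-O3 drops to a single bond.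

What would one guess from the structures alone? The forecaster expected a slow shift, because a strong carbon-hydrogen bond would have to loosen while the new oxygen-hydrogen bond was only partly formed. The forecaster reasoned that the dienol would be less stable than the aldehyde, so the transition state should lie late. The forecaster argued that the breaking of H8-C8 should lead the forming of H8-O3. The forecaster expected one passage with a single saddle point and no intermediate.

Now I follow the path. The setting, unless another is named: electronic energy, B3LYP-D3(BJ)/def2-SVP, the gas phase, with a barrier measured from the minimum at the reactant end of the path. By bond order is meant the Wiberg bond order in the IAO basis, by charge the IAO charge.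

I watch H8 between C8 and O3. Once 27% of the stretch of the path in which the bonds change lies behind, the electronic energy at B3LYP-D3(BJ)/def2-SVP in the gas phase has come to 17.4 kcal/mol above the minimum at the reactant end of the path; H8-O3 measures 1.56 Å (bond order 0.14), H8-C8 measures 1.14 Å (0.75).

Where does the transition state lie? 46% of the stretch of the path in which the bonds change lies before the transition state. For the position of the saddle point, the blind forecast that the transition state would be late does not hold: early or late is judged here by the bond orders: on average the two forming and breaking bonds have come 53% of their way at the transition state (early under 40%, late over 60%), which makes it central; the place on the way, in per cent of the stretch, is a second measure.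

Do H8-C8 and H8-O3 change together or one after the other? H8-C8 and H8-O3 are about equally far along at the transition state. I check each bond on its own. H8-C8 reaches half of its change at 44% of the stretch of the path in which the bonds change, and H8-O3 reaches half of its change at 46% of that stretch. On the sequence, the blind forecast that H8-C8 would change before H8-O3 along the path stays open: the calculation does not settle it.

How high is the barrier? The calculation gives a barrier of 29.2 kcal/mol above the minimum at the reactant end of the path, in electronic energy at ωB97M-V/def2-TZVP//B3LYP-D3(BJ)/def2-SVP in the gas phase. Beside it stands a barrier of 25.7 kcal/mol above the minimum at the reactant end of the path, in electronic energy at B3LYP-D3(BJ)/def2-SVP in the gas phase. The blind forecast of 36.0 kcal/mol for the barrier in electronic energy above the minimum at the reactant end of the path at B3LYP-D3(BJ)/def2-SVP in the gas phase was 10.3 kcal/mol too high.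

As for the shape of the path, the blind forecast that the path would run in one stage holds: the path has a single stage.

I look once more at H8, C8 and O3. Once 99% of the stretch of the path in which the bonds change lies behind, the electronic energy at B3LYP-D3(BJ)/def2-SVP in the gas phase has come to 13.0 kcal/mol above the minimum at the reactant end of the path; H8-O3 measures 0.98 Å (bond order 0.76), H8-C8 measures 1.88 Å (0.07). At 99% of that stretch the path is not yet at its end: the energy there lies 3.5 kcal/mol above the minimum at the product end of the path. The step carries a reaction energy of 9.5 kcal/mol between the minima at the two ends of the path, in electronic energy at B3LYP-D3(BJ)/def2-SVP in the gas phase.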